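Student: Which bonds have to be made and broken in `C[n:2]1[n:3][c:5](-c2ccccc2F)[o:9][c:7]1=O>>C[N-:2][N+:3]#[C:5]c1ccccc1F.O=[C:7]=[O:9]`?

Tutor: C5-O9 and N2-C7 are the two bonds that break, and no two atoms that stand apart on the left are joined by a new bond on the right. The step drawn here, read from left to right, is a loss of carbon dioxide from a 1,3,4-oxadiazol-2(3H)-one to a nitrile imine.

On the left stands one molecule, a ring of five atoms: N2, N3, C5, O9 and C7, in that order round the ring. N2 bears a methyl group. C5 bears an ortho-fluorophenyl group, with the fluorine on the benzene carbon next to the one bonded to C5. C7 bears a carbonyl oxygen outside the ring.

The two breaking bonds are the ring bonds on either side of C7-O9, and that pair of atoms leaves the ring as one unit. On the right stand two molecules. One is the open chain `C[N-:2][N+:3]#[C:5]c1ccccc1F`, in which N2 carries a formal negative charge and N3 a formal positive charge. C5-N3, drawn as a double bond in the ring, is drawn as a triple bond in this chain. The other molecule is carbon dioxide, `O=[C:7]=[O:9]`, built from C7, O9 and the carbonyl oxygen of C7. C7-O9 rises to a double bond.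

In this class one molecule becomes two; the two reaction energies told here are taken between the separate, relaxed molecules of the two sides, as the product side's energy less the reactant side's; the level is B3LYP-D3(BJ)/def2-SVP in the gas phase, for geometries and harmonic frequencies too; free energies are for ideal gases at 298.15 K, each species at 1 atm. This step has an electronic reaction energy of 48.1 kcal/mol; in free energy it stands at 31.5 kcal/mol: a correction of -16.6 kcal/mol. One molecule ends as two, so vibration has turned into free motion: the entropy term alone comes to -13.9 kcal/mol; the remaining -2.7 kcal/mol of the correction comes from zero-point energy and thermal enthalpy. Class aside, over 8,144 computed steps in which one molecule becomes two, none larger than 24 non-hydrogen atoms, around a median of -15.1 kcal/mol, four in five of the corrections lie from -17.1 kcal/mol to -13.3 kcal/mol; without a class to go by, the estimate is the electronic reaction energy less 15.1 kcal/mol, give or take 2.0 kcal/mol. The margin is too narrow for some kinds of splitting, though, which take off about 18 kcal/mol. Within the class, over 111 counted steps, the correction has its median at -16.4 kcal/mol; -16.9 kcal/mol to -15.7 kcal/mol holds four of five; this step lies inside that range. The finer rule puts the reaction energy in free energy of a further step of the class at its electronic reaction energy less 16.4 kcal/mol, margin 0.7 kcal/mol (how far that range reaches from its median); it is the correction's spread that the margin measures: how accurate the reaction energy is at this level is another matter. On this step the coarser rule gives 33.0 kcal/mol against 31.5 kcal/mol computed: 1.5 kcal/mol apart, inside the coarser rule's margin of 2.0 kcal/mol. With the class's median instead, 48.1 kcal/mol less 16.4 kcal/mol makes 31.7 kcal/mol, 0.2 kcal/mol away from the computed 31.5 kcal/mol, inside the class's margin of 0.7 kcal/mol; here the class's rule comes nearer.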